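`C=[C:9]([O:7]C)[NH:2][CH:3]=[O:8]>>[O+:8]#[C-:3].C[OH:7].C=[C:9]=[NH:2]`

As drawn, a formamide nitrogen sits on an alkene carbon that also carries a methoxy group. The molecule falls apart into carbon monoxide, methanol and a ketenimine. One bond forms, O7-H3. Three bonds break: C3-H3, C9-O7 and N2-C3.

For the three fragments, at the product end of the path the product molecules lie side by side in one complex.

The IAO charges on the named atoms, at B3LYP-D3(BJ)/def2-SVP, in e, each at the reactant end of the path, at the transition state and at the product end: O8 -0.44, -0.22, -0.16; C3 0.31, 0.15, 0.17; H3 0.11, 0.32, 0.33; O7 -0.36, -0.27, -0.54; C9 0.30, 0.28, 0.23; N2 -0.32, -0.56, -0.40.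

N2 is the nitrogen between the formyl carbon and the alkene carbon, and it keeps its own hydrogen on both sides of the drawing. In the calculation, of the three places it is at the transition state that N2 is most negative: by 0.24 e against the reactant end of the path, by 0.16 e against the product end.

O8 is the formyl oxygen, which ends up in carbon monoxide, and H3 is the formyl hydrogen, which ends up on the methoxy oxygen. For these atoms the computed charges show that the two largest shifts toward positive charge among the named atoms on the way to the transition state are O8's and H3's: 0.22 e and 0.21 e.

Again reactant end, transition state, product end of the path: the Wiberg orders (IAO basis, at B3LYP-D3(BJ)/def2-SVP) of the bonds that change: O7-H3 0.00, 0.55, 0.83; C3-H3 0.89, 0.33, 0.05; C9-O7 1.02, 0.76, 0.00; N2-C3 1.17, 0.39, 0.03; C3-O8 1.78, 2.29, 2.52; N2-C9 1.06, 1.40, 2.06.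

N2-C3 is the amide bond to the formyl carbon, and C9-O7 ties the methoxy oxygen to the alkene carbon. The optimised structures show that among the bonds that form or break the one furthest along at the transition state is N2-C3, which breaks, at 68% of its change in bond order; the one least far along is C9-O7, which breaks, at 26%.

A synchronicity of 1 would mean that the bonds that form or break (O7-H3, C3-H3, C9-O7 and N2-C3) have all gone through the same share of their change in bond order at the transition state; it is 0.82, and the bonds that only change their order are not counted in it.

The Wiberg orders of an atom's own changing bonds, summed at the reactant end of the path, then at the transition state, then at the product end: N2 (N2-C3 and N2-C9): 2.23, 1.79, 2.09, with its lowest value at the transition state; H3 (O7-H3 and C3-H3): 0.89, 0.88, 0.88, with less than 0.10 between the three.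

Where a labelled atom with two or more changing bonds is more negative at the transition state than at either end of the path, the sum of these bonds' orders is lowest at the transition state, by 0.10 or more against both ends, in 95 of every 100 such atoms in the steps computed for this set as this one was, neither lowest nor highest by that much in 5, and highest in 0; N2 belongs to the 95 with the lowest sum at the transition state.

For the transfer of H3 from the formyl carbon to the methoxy oxygen, with the release of carbon monoxide in the same step, the calculation gives a barrier of 67.3 kcal/mol in electronic energy above the minimum at the reactant end of the path at ωB97M-V/def2-TZVP//B3LYP-D3(BJ)/def2-SVP in the gas phase.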